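Notes to self on the ring opening of `CC1(N)CNC1=O`. What the forecaster could see: the drawn structures, the list of bonds that change, the method and the medium. What stayed hidden from it: every number of the calculation.

Structures first. The labelled reaction is `C[C:6]1(N)[C:5](=O)[NH:4][CH2:3]1>>C[C:6](N)=[CH2:3].O=[C:5]=[NH:4]`. The reactant is a ring of four atoms, C6, C5, N4 and C3. C6 bears a methyl group and an amino group, C5 bears the carbonyl oxygen, N4 has one hydrogen, C3 is a methylene. C6-C5 breaks and C3-N4 breaks. C6-C3 rises to a double bond in `C=C(C)N`, and N4-C5 rises to a double bond in `N=C=O`.

Now the forecast. The forecaster reasoned that the amino group on C6 should steady a positive charge growing there, with a small extra push expected from the methyl group. It reasoned that the piece made of N4, C5 and the oxygen could spread a negative charge over nitrogen and oxygen. The forecaster concluded that C6-C5 should stretch the furthest, and that C3-N4 should be only moderately elongated at the transition state. On the energy, it thought that the amino group would make the stretch cheaper, but that two single bonds would still have to be given up for the larger part. The forecaster expected the products to lie above the reactant and one bond to be all but gone at the top, so it guessed a late transition state.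

Next, the calculation, one item at a time. The reacting atoms form a ring of four atoms at the saddle point, which has a single imaginary frequency of 681i cm-1. For the carbon-carbon bond of the ring, the starting geometry shows C6-C5 measuring 1.57 Å at the reactant end of the path, and the optimised saddle point has C6-C5 measuring 1.83 Å at the transition state. The forecast of 2.25 Å for C6-C5 is 0.42 Å longer than the calculated value. The carbon-nitrogen bond begins with C3-N4 measuring 1.46 Å at the reactant end of the path and arrives at C3-N4 measuring 2.18 Å at the transition state. On this second distance, the forecast of 1.82 Å for C3-N4 is 0.36 Å shorter than the calculated value.

How high is the climb? A convention before the number: unless something else is named, an energy here is an electronic energy at ωB97M-V/def2-TZVP on geometries from B3LYP-D3(BJ)/def2-SVP in the gas phase, and a barrier is counted from the minimum at the reactant end of the path. The computed result is a 56.0 kcal/mol barrier in electronic energy above the minimum at the reactant end of the path at ωB97M-V/def2-TZVP//B3LYP-D3(BJ)/def2-SVP in the gas phase. As for that height, the blind forecast of 42.0 kcal/mol for the barrier in electronic energy above the minimum at the reactant end of the path at ωB97M-V/def2-TZVP//B3LYP-D3(BJ)/def2-SVP in the gas phase lies 14.0 kcal/mol under the calculated value. The two ends of the path are separated by a reaction energy of 0.9 kcal/mol in electronic energy between the minima at the two ends of the path at ωB97M-V/def2-TZVP//B3LYP-D3(BJ)/def2-SVP in the gas phase.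

Last question: how far along the bonds are at the top. One definition for this: the charges are IAO charges and the bond orders are of Wiberg's kind, in the IAO basis, at B3LYP-D3(BJ)/def2-SVP. By that count, C6-C5 has made 44% of its change in bond order at the transition state, and C3-N4 has made 74% of its change in bond order. On average the two breaking bonds stand at 59% of their change in bond order. Regarding where the saddle point sits on the path, the blind forecast that the transition state would be late does not hold: this is a central transition state.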